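One group is all that separates these two reactions. The thiol carries a 2-chlorophenyl group in one member and an ethoxycarbonyl group in the other. I write the 2-chlorophenyl member out with its labels: `C1C[C:2](=[O+:5][O-:1])C1.Clc1ccccc1C[SH:7]>>Clc1ccccc1C[S:7][C:2]1([O:5][OH:1])CCC1`. The thiol there is `SCc1ccccc1Cl`. In the ethoxycarbonyl member the thiol is `CCOC(=O)CS`. The other molecule, `[O-][O+]=C1CCC1`, stays the same in both.

Now I read the bonds off the drawing. As drawn, O5 carries the positive charge and O1 the negative one. H7 starts on S7. C2-S7 forms. O1-H7 forms. S7-H7 breaks. C2-O5 drops to a single bond. In the product C2 carries both S7 and O5, and O5 stays bound to O1, which now holds the former H7.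

Where is the varied group in all this? It gains no bond and loses none. It stands on the methylene carbon bound to S7, so it is one atom removed from a reacting atom.

That leaves me two questions. What does this one swap do to the barrier? And how far has each bond come at each transition state?

I start with the barrier. Energies are given in electronic energy at ωB97M-V/def2-TZVP//B3LYP-D3(BJ)/def2-SVP in the gas phase and a barrier is counted from the separated molecules, unless something else is named. Going from the ethoxycarbonyl member to the 2-chlorophenyl member raises the barrier in electronic energy above the separated molecules at ωB97M-V/def2-TZVP//B3LYP-D3(BJ)/def2-SVP in the gas phase by 1.1 kcal/mol, from -9.3 kcal/mol to -8.2 kcal/mol.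

I turn to the transition states. Charges are IAO charges and bond orders are Wiberg bond orders in the IAO basis, at B3LYP-D3(BJ)/def2-SVP. Where on the path does each one sit? The transition state is early in both members.

The group hangs on the carbon bound to S7. The bonds at S7 are my next stop. How does S7-H7 stand against C2-S7? I take the ethoxycarbonyl thiol and commit to its answer: S7-H7 and C2-S7 are about equally far along at the transition state of the ethoxycarbonyl member. Now the other thiol. C2-S7 and S7-H7 are about equally far along at the transition state of the 2-chlorophenyl member.

Then the new bond to the hydrogen. How does O1-H7 stand against S7-H7? Back to the ethoxycarbonyl thiol. O1-H7 and S7-H7 are about equally far along at the transition state of the ethoxycarbonyl member. And the chlorinated thiol: at the transition state of the 2-chlorophenyl member, O1-H7 and S7-H7 are about equally far along.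

Now I lay the two transition states side by side, bond by bond and atom by atom. The two members are about the same in the share of its change in bond order that C2-S7 has made, the share of its change in bond order that O1-H7 has made, the share of its change in bond order that S7-H7 has made, the charge on C2, the charge on O1, the charge on S7 and the charge on H7, all at the transition state.

Where does the step end? I compare the two products, each counted from its own separate molecules. The reaction energy in electronic energy between the separate, relaxed molecules of the two sides at ωB97M-V/def2-TZVP//B3LYP-D3(BJ)/def2-SVP in the gas phase for the 2-chlorophenyl member, -51.0 kcal/mol, is higher than that for the ethoxycarbonyl member, -54.3 kcal/mol.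

One thing remains: the same two barriers from the geometry calculation. The barrier in electronic energy above the separated molecules at B3LYP-D3(BJ)/def2-SVP in the gas phase for the ethoxycarbonyl member, -15.8 kcal/mol, is lower than that for the 2-chlorophenyl member, -14.1 kcal/mol.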